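In `F/[CH:6]=[CH:1]/[CH:5]=[CH2:3].COC(=O)C[CH:9]=[O:4]>>COC(=O)C[C@H:9]1[C@@H:6](F)[CH:1]=[CH:5][CH2:3][O:4]1` two bonds have to be made, C6-C9 and C3-O4. The other changes stay between atoms that are already joined. C9-O4 drops to a single bond. C6-C1 drops to a single bond, and so does C5-C3. C1-C5 rises to a double bond.

The step drawn here, read from left to right, is a hetero-Diels-Alder reaction of a diene with a heterodienophile.

What does the product look like? In the drawn product, C9, C6, C1, C5, C3 and O4 make up a six-membered ring. The fluorine stays on C6, the side chain with the ester group stays on C9, and C3 ends as a methylene group bonded to O4.

What shape does the path pass through between the two sides? At the saddle point the reacting atoms form a ring of six atoms, and the shape is endo. The saddle point and the minima on both sides were optimised at B3LYP-D3(BJ)/def2-SVP, and every other level named below is a single point on those geometries. The level is B3LYP-D3(BJ)/def2-SVP in the gas phase, the energies are given in electronic energy and a barrier is counted from the separated molecules, unless something else is named.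

What happens to the barrier when this saddle point is taken to another level, and how high is it at each one? The shifts come first, one level at a time.

The opening single point brings a new functional and a new basis set: with B3LYP-D3(BJ)/def2-SVP as the reference, M06-2X/6-31G(d)//B3LYP-D3(BJ)/def2-SVP gives a barrier, counted from the separated molecules, that is 1.4 kcal/mol higher, in electronic energy in the gas phase. The next keeps that functional and changes the basis set: with B3LYP-D3(BJ)/def2-SVP as the reference, M06-2X/def2-TZVP//B3LYP-D3(BJ)/def2-SVP gives a barrier, counted from the separated molecules, that is 6.2 kcal/mol higher, in electronic energy in the gas phase. A third keeps the basis set of the geometry's own level and changes the functional: with B3LYP-D3(BJ)/def2-SVP as the reference, PBE0-D3(BJ)/def2-SVP//B3LYP-D3(BJ)/def2-SVP gives a barrier, counted from the separated molecules, that is 1.5 kcal/mol lower, in electronic energy in the gas phase. The fourth returns to the triple-zeta basis set: with B3LYP-D3(BJ)/def2-SVP as the reference, ωB97M-V/def2-TZVP//B3LYP-D3(BJ)/def2-SVP gives a barrier, counted from the separated molecules, that is 6.5 kcal/mol higher, in electronic energy in the gas phase. The fifth stays on that basis set: with B3LYP-D3(BJ)/def2-SVP as the reference, ωB97X-D/def2-TZVP//B3LYP-D3(BJ)/def2-SVP gives a barrier, counted from the separated molecules, that is 8.7 kcal/mol higher, in electronic energy in the gas phase.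

So how high is the barrier itself, level by level, in the same order? The barrier in electronic energy above the separated molecules in the gas phase, always with the saddle point and the minima on both sides as optimised at B3LYP-D3(BJ)/def2-SVP, comes to 17.6 kcal/mol at B3LYP-D3(BJ)/def2-SVP, 19.0 kcal/mol at M06-2X/6-31G(d), 23.8 kcal/mol at M06-2X/def2-TZVP, 16.1 kcal/mol at PBE0-D3(BJ)/def2-SVP, 24.1 kcal/mol at ωB97M-V/def2-TZVP and 26.3 kcal/mol at ωB97X-D/def2-TZVP.

That leaves the two ends of the step, with the reactants as separate molecules on one side and the ring on the other. What lies between them at each level? The reference is a reaction energy that comes to -28.5 kcal/mol between the separate, relaxed molecules of the two sides, in electronic energy at B3LYP-D3(BJ)/def2-SVP in the gas phase. Next comes a reaction energy that comes to -35.6 kcal/mol between the separate, relaxed molecules of the two sides, in electronic energy at M06-2X/6-31G(d)//B3LYP-D3(BJ)/def2-SVP in the gas phase. With the change of basis set, the calculation yields a reaction energy that comes to -29.5 kcal/mol between the separate, relaxed molecules of the two sides, in electronic energy at M06-2X/def2-TZVP//B3LYP-D3(BJ)/def2-SVP in the gas phase. The third single point has a reaction energy that comes to -36.1 kcal/mol between the separate, relaxed molecules of the two sides, in electronic energy at PBE0-D3(BJ)/def2-SVP//B3LYP-D3(BJ)/def2-SVP in the gas phase. The fourth has a reaction energy that comes to -29.1 kcal/mol between the separate, relaxed molecules of the two sides, in electronic energy at ωB97M-V/def2-TZVP//B3LYP-D3(BJ)/def2-SVP in the gas phase. The fifth closes the series with a reaction energy that comes to -26.4 kcal/mol between the separate, relaxed molecules of the two sides, in electronic energy at ωB97X-D/def2-TZVP//B3LYP-D3(BJ)/def2-SVP in the gas phase.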